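`COC(=O)C[C@H:3](C)[C:9](=O)[N:5]=[N+:2]=[N-:7]`

Three bonds are made or broken in this step: C3-N5 forms, C3-C9 breaks and N5-N2 breaks. The starting material is the acyl azide `COC(=O)C[C@H:3](C)[C:9](=O)[N:5]=[N+:2]=[N-:7]`. Here C9 is the carbonyl carbon. It carries the stereocentre C3 on one side and the azide nitrogen N5 on the other, and N5 is joined through N2 to the terminal N7. The products are `COC(=O)C[C@H:3](C)[N:5]=[C:9]=O` and `[N:2]#[N:7]`. So C3, with its methyl group and the chain that ends in the methyl ester, leaves the carbonyl carbon and ends up on the nitrogen next door. N2 and N7 depart as dinitrogen. In the drawn structures, C9-N5 rises to a double bond, N2-N7 rises to a triple bond, and the ester group at the other end of the chain is unchanged on both sides of the arrow.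

The saddle point and the minima on both sides were optimised at B3LYP-D3(BJ)/def2-SVP, and the other levels are single points on those geometries. What does a chemist who wants to quote a barrier for this migration need to know? How high is the climb at the level of the geometries? What do the other two levels make of the same saddle point? And what does each give for the reaction energy?

A word on conventions: what follows is electronic energy at B3LYP-D3(BJ)/def2-SVP in the gas phase wherever nothing else is named, with each barrier counted from the reactant at its lowest located minimum.

For the climb from the acyl azide to the saddle point, on the geometries optimised at B3LYP-D3(BJ)/def2-SVP, the saddle point's and those of the minima on both sides, the barrier in electronic energy above the reactant at its lowest located minimum in the gas phase comes to 36.1 kcal/mol at B3LYP-D3(BJ)/def2-SVP, 30.1 kcal/mol at M06-2X/6-311+G(d,p) and 27.8 kcal/mol at ωB97M-V/def2-TZVP.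

Now the reaction energies, in the same order of levels. The calculation finds a reaction energy in electronic energy between the separate, relaxed molecules of the two sides at B3LYP-D3(BJ)/def2-SVP in the gas phase that comes to -44.1 kcal/mol. Next stands a reaction energy in electronic energy between the separate, relaxed molecules of the two sides at M06-2X/6-311+G(d,p)//B3LYP-D3(BJ)/def2-SVP in the gas phase that comes to -52.7 kcal/mol. The third level yields a reaction energy in electronic energy between the separate, relaxed molecules of the two sides at ωB97M-V/def2-TZVP//B3LYP-D3(BJ)/def2-SVP in the gas phase that comes to -52.0 kcal/mol.

That leaves the shifts in the barrier against the level of the geometries. Going from B3LYP-D3(BJ)/def2-SVP to M06-2X/6-311+G(d,p)//B3LYP-D3(BJ)/def2-SVP, in electronic energy in the gas phase, lowers the barrier, counted from the reactant at its lowest located minimum, by 6.0 kcal/mol. Going from B3LYP-D3(BJ)/def2-SVP to ωB97M-V/def2-TZVP//B3LYP-D3(BJ)/def2-SVP, in electronic energy in the gas phase, lowers the barrier, counted from the reactant at its lowest located minimum, by 8.2 kcal/mol.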